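`C[C:7]#[N+:1][S-:5].CC(C)(C)[C:9]#[CH:4]>>CC(C)(C)[c:9]1[c:7](C)[n:1][s:5][cH:4]1`

`COC(=O)C[C:7]#[N+:1][S-:5].CC(C)(C)[C:9]#[CH:4]>>COC(=O)C[c:7]1[n:1][s:5][cH:4][c:9]1C(C)(C)C`

Read from left to right, both reactions drawn here are of one class: each is a 1,3-dipolar cycloaddition of a nitrile sulfide to an alkyne.

One swap separates the two drawings: the methyl member has a methyl group on C7, and the (methoxycarbonyl)methyl member has a (methoxycarbonyl)methyl group there, a methylene carbon carrying a methyl ester. The rest of the drawing is identical. In both reactions the nitrile sulfide is a chain of C7, N1 and S5, with C7 triply bonded to N1, a formal plus charge on N1 and a formal minus charge on S5. The partner in both is tert-butylacetylene, a terminal alkyne: C9 carries the tert-butyl group, C4 carries a hydrogen, and a triple bond joins the two.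

Two bonds form in each reaction: C7-C9 and S5-C4. Note for later: C7 pairs with the substituted alkyne carbon, and sulfur with the terminal one. No bond is drawn as breaking. C7-N1 and C9-C4 are triple in the reactants and ring bonds in the product.

The varied group sits directly on C7, an atom that gains a new bond; the ester carbon of the (methoxycarbonyl)methyl member stands two bonds from C7.

Each product is an isothiazole, a five-membered ring running S5, N1, C7, C9, C4. C7 bears the varied group, C9 the tert-butyl group and C4 its hydrogen.

The geometries come from the gas phase for both media; electronic energy and the level B3LYP-D3(BJ)/def2-SVP apply to every barrier here; the zero of both barriers is the separated molecules; at 1.0 kcal/mol or less a gap counts as too close to call.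

The methyl member's barrier stands at 12.2 kcal/mol and the (methoxycarbonyl)methyl member's at 10.3 kcal/mol in the gas phase; the (methoxycarbonyl)methyl member's is the lower by 1.9 kcal/mol.

In a conductor-like polarizable continuum model of toluene one finds a barrier of 14.2 kcal/mol for the methyl member and of 12.1 kcal/mol for the (methoxycarbonyl)methyl member: the two lie 2.1 kcal/mol apart, and the (methoxycarbonyl)methyl member has the lower barrier.

With the change of medium the methyl member's barrier moves by +2.0 kcal/mol and the (methoxycarbonyl)methyl member's by +1.8 kcal/mol: the gap (the (methoxycarbonyl)methyl member's barrier less the methyl member's) goes from -1.9 kcal/mol to -2.1 kcal/mol and so moves by 0.2 kcal/mol.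

Among 312 counted pairs that 247 reactions of the class form, barriers move by 1.2 kcal/mol in the median, gaps by 0.1 kcal/mol, each taken without its sign; in eight of ten pairs the gap moves by 0.3 kcal/mol at most; the order that is called in the gas phase, in 99 pairs, stands in the conductor-like model of toluene in 91, is turned round in none and is too close to call in 8; this pair is among those counted.

As for a further pair of this class, the gap in the conductor-like model of toluene is usually found within 0.3 kcal/mol of the gap in the gas phase; a single barrier is another matter: its median move, 1.2 kcal/mol, is at least twice the gap's, 0.1 kcal/mol; how true the continuum model is lies outside these numbers.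

With 0.2 kcal/mol, the move of this pair's gap lies within the allowance of 0.3 kcal/mol; and the order stands: the lower barrier is the (methoxycarbonyl)methyl member's in the gas phase and in the conductor-like model of toluene.

How often such an estimate holds was counted on some computed cases of the class; for further cases it may hold less often.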